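Student: How close can somebody come to the transition state of this methoxy shift from the drawn structures alone?

The forecaster could see the two structures, `C[O:1][C:8](=O)[N:2]=[C:4](C)C` and `C[O:1][C:4](C)(C)[N:2]=[C:8]=O`, the list of the bonds that change, and the level and medium at which the answer was wanted. It saw no energy, no length and no bond order. Let us read what it read. In the reactant the methoxy oxygen O1 is bonded to C8, which carries a carbonyl oxygen and is joined through N2 to C4, a carbon with two methyl groups. In the product O1 is bonded to C4. The bond C4-O1 forms and the bond O1-C8 breaks. The atoms O1, C8, N2 and C4 then make up a ring of four atoms at the transition state.

From that ring the forecaster reasoned toward the barrier. It pictured O1 bridging the two carbons in tight quarters with N2 as the fourth corner. It thought that the lone pair on the nitrogen would give the migrating oxygen no help, so the cost of the passage should be large. The forecaster argued that the reactant would profit from delocalization over its ester and imine parts, and that the product would give this up. It therefore expected a step that costs energy. From that the forecaster inferred a late transition state, in which the forming bond should already be fairly short and the breaking bond should be considerably stretched.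

Now the calculation. We begin with the geometry of the saddle point, where it gives 1.88 Å for C4-O1 and 1.60 Å for O1-C8 at the transition state. For scale, the path has O1-C8 measuring 1.35 Å at the reactant end of the path and C4-O1 measuring 1.41 Å at the product end of the path. Lengths are one view of a bond and bond orders are another; here the bond orders are of Wiberg's kind, in the IAO basis and the charges are IAO charges, at B3LYP-D3(BJ)/def2-SVP. The saddle point shows a C4-O1 bond order of 0.42 at the transition state and an O1-C8 bond order of 0.63. As a share of the way each bond has to go, C4-O1 stands at 43% of its change in bond order, and O1-C8 stands at 41% of its change in bond order. The flanking bonds of the ring show a C4-N2 bond order of 1.24 and an N2-C8 bond order of 1.44. On the course of the reaction, the path runs in one stage. The saddle point has a single imaginary frequency of 366i cm-1.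

For the energies a convention is needed: barriers are counted from the minimum at the reactant end of the path; unless something else is named they are given in electronic energy, in the gas phase, at M06-2X/def2-TZVP//B3LYP-D3(BJ)/def2-SVP. The calculation gives a barrier of 45.5 kcal/mol in electronic energy above the minimum at the reactant end of the path at M06-2X/def2-TZVP//B3LYP-D3(BJ)/def2-SVP in the gas phase. Across the whole step it gives a reaction energy of 2.2 kcal/mol in electronic energy between the minima at the two ends of the path at M06-2X/def2-TZVP//B3LYP-D3(BJ)/def2-SVP in the gas phase.

That leaves the comparison, item by item. On the barrier: the blind forecast of 45.0 kcal/mol for the barrier in electronic energy above the minimum at the reactant end of the path at M06-2X/def2-TZVP//B3LYP-D3(BJ)/def2-SVP in the gas phase came out 0.5 kcal/mol too low, which counts as a hit. On the forming bond: the blind forecast of 1.82 Å for C4-O1 at the transition state came out 0.06 Å too short, which counts as a hit. On the breaking bond: the forecast of 2.05 Å for O1-C8 came out 0.45 Å too long. On the position of the saddle point along the path: the blind forecast that the transition state would be late does not hold: the transition state is central.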